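I start from the drawing: `COC(OC)[C@@H:6]1[CH2:7][CH:9]=[N:1]1>>COC(OC)/[CH:6]=[N:1]/[CH:9]=[CH2:7]`. The reactant is a four-membered ring with one nitrogen. C6 carries a hydrogen and the dimethoxymethyl group, and it is bonded to N1 and C7. C7 is a methylene carbon. C9 bears one hydrogen and is double-bonded to N1. On the right, the dimethoxymethyl group stays on C6, and an open chain runs through N1 and C9 to a methylene end at C7.

As drawn, from left to right, this step is a four-electron ring opening of a 1-azetine.

C7-C6 breaks. C7-C9 rises to a double bond, N1-C6 rises to a double bond, and C9-N1 drops to a single bond. How high is the saddle point of this step? And which number do I call the barrier, when several kinds of energy apply?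

I need a convention now: energies are given in electronic energy at ωB97M-V/def2-TZVP//B3LYP-D3(BJ)/def2-SVP in the gas phase, unless something else is named, and a barrier is counted from the reactant at its lowest located minimum. I begin with the bare figure. For this step I write down a barrier in electronic energy above the reactant at its lowest located minimum at ωB97M-V/def2-TZVP//B3LYP-D3(BJ)/def2-SVP in the gas phase that comes to 36.2 kcal/mol.

I take the next correction. The calculation gives a barrier in electronic energy with zero-point energy above the reactant at its lowest located minimum at ωB97M-V/def2-TZVP//B3LYP-D3(BJ)/def2-SVP in the gas phase that comes to 34.3 kcal/mol. As a shift, going from electronic energy to electronic energy with zero-point energy at B3LYP-D3(BJ)/def2-SVP in the gas phase lowers the barrier, counted from the reactant at its lowest located minimum, by 1.9 kcal/mol.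

I move on. Going from electronic energy to enthalpy at B3LYP-D3(BJ)/def2-SVP in the gas phase lowers the barrier, counted from the reactant at its lowest located minimum, by 1.7 kcal/mol. My figure for this step is a barrier in enthalpy above the reactant at its lowest located minimum at ωB97M-V/def2-TZVP//B3LYP-D3(BJ)/def2-SVP in the gas phase that comes to 34.4 kcal/mol.

The activation quantity that enters a rate expression compares the saddle point with the reactant, with thermal motion and entropy included. I begin with the harmonic treatment, and the computed value is a barrier in free energy (harmonic, 1 atm) above the reactant at its lowest located minimum at ωB97M-V/def2-TZVP//B3LYP-D3(BJ)/def2-SVP in the gas phase that comes to 33.8 kcal/mol.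

The low modes are my next concern. Going from electronic energy to free energy (low modes after Grimme, 1 atm) at B3LYP-D3(BJ)/def2-SVP in the gas phase lowers the barrier, counted from the reactant at its lowest located minimum, by 2.1 kcal/mol. With that treatment I note a barrier in free energy (low modes after Grimme, 1 atm) above the reactant at its lowest located minimum at ωB97M-V/def2-TZVP//B3LYP-D3(BJ)/def2-SVP in the gas phase that comes to 34.1 kcal/mol.

The standard state remains. On the molar standard state, the harmonic treatment has a barrier in free energy (harmonic, 1 M) above the reactant at its lowest located minimum at ωB97M-V/def2-TZVP//B3LYP-D3(BJ)/def2-SVP in the gas phase that comes to 33.8 kcal/mol. The treatment of the low modes on that state has a barrier in free energy (low modes after Grimme, 1 M) above the reactant at its lowest located minimum at ωB97M-V/def2-TZVP//B3LYP-D3(BJ)/def2-SVP in the gas phase that comes to 34.1 kcal/mol.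

Where does the step lead? The step has a reaction energy of -0.2 kcal/mol in electronic energy between the minima at the two ends of the path at ωB97M-V/def2-TZVP//B3LYP-D3(BJ)/def2-SVP in the gas phase. The path has a reaction energy of -3.9 kcal/mol in electronic energy between the minima at the two ends of the path at B3LYP-D3(BJ)/def2-SVP in the gas phase.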